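`CC(=O)[CH:7]=[N+:2]=[N-:9].FC(F)(F)c1ccc(C[C:8]#[CH:3])cc1`

I start with the groups on the reacting atoms. C7 carries a hydrogen and a carbonyl group, and that carbonyl carbon carries a methyl group. C7 is joined to N2, and N2 is joined to the terminal nitrogen N9. N2 has a formal plus charge and N9 a formal minus charge. In the other partner, C8 and C3 are the two ends of a triple bond. C3 carries a hydrogen. C8 carries a methylene group, and that methylene group leads to a benzene ring with a trifluoromethyl group at the opposite ring position.

The whole step as drawn: `CC(=O)[CH:7]=[N+:2]=[N-:9].FC(F)(F)c1ccc(C[C:8]#[CH:3])cc1>>CC(=O)[C@@H:7]1[N:2]=[N:9][CH:3]=[C:8]1Cc1ccc(C(F)(F)F)cc1`.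

Now I read the bonds. Two bonds form: C7-C8 and N9-C3. That closes a ring of five atoms: C7, N2, N9, C3 and C8. C7-N2 drops to a single bond. C8-C3 is triple on the left and double on the right. So C7, the carbon with the carbonyl group, is joined to C8, the carbon with the methylene group. N9 is joined to C3, the carbon with the hydrogen. In the drawn ring, C7 is the one atom with no double bond, and it is a stereocentre. I commit to that reading.

The step drawn here, read from left to right, is a 1,3-dipolar cycloaddition of a diazo compound to an alkyne. The path runs in one stage.

Now the path. I need a convention for the energies: the setting, unless another is named: electronic energy, B3LYP-D3(BJ)/def2-SVP, the gas phase, with a barrier measured from the complex of the two partners. I need one for the bonds too: the charges are IAO charges and the bond orders are of Wiberg's kind, in the IAO basis.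

I look at the two forming bonds, C7-C8 and N9-C3. At 3% of the stretch of the path in which the bonds change, the electronic energy at B3LYP-D3(BJ)/def2-SVP in the gas phase is 12.2 kcal/mol above the complex of the two partners, with C7-C8 at 2.62 Å (bond order 0.06), N9-C3 at 2.49 Å (0.07).

Where does the transition state lie? 34% of the stretch of the path in which the bonds change lies before the transition state. Judged by how far the bond changes have come at the transition state, 29% on average (under 40% early, over 60% late), the transition state is early; the per cent of the stretch says where it lies on the way, which is another measure. At that transition state the reacting atoms form a ring of five atoms, and the carbonyl group on C7 is s-trans.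

How high is the barrier? The calculation gives a barrier of 21.6 kcal/mol at B3LYP-D3(BJ)/def2-SVP in the gas phase, in electronic energy, above the complex of the two partners. Beside it stands a barrier of 24.7 kcal/mol at ωB97M-V/def2-TZVP//B3LYP-D3(BJ)/def2-SVP in the gas phase, in electronic energy, above the complex of the two partners.

Next I return to C7-C8 and N9-C3. At 98% of the stretch of the path in which the bonds change, the electronic energy at B3LYP-D3(BJ)/def2-SVP in the gas phase is 32.5 kcal/mol below the complex of the two partners, with C7-C8 at 1.56 Å (bond order 0.96), N9-C3 at 1.54 Å (1.03). At 98% of that stretch the path is not yet at its end: the energy there lies 7.4 kcal/mol above the minimum at the product end of the path. The step carries a -39.9 kcal/mol reaction energy at B3LYP-D3(BJ)/def2-SVP in the gas phase, in electronic energy, between the minima at the two ends of the path.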